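`FC(F)(F)[C:8](/[CH:10]=[CH:5]\[CH:2]=[CH:9]/[CH3:7])=[CH:6]\Cl`

Two bonds carry the step: H7-C7 breaks and H7-C6 forms, in `FC(F)(F)[C:8](/[CH:10]=[CH:5]\[CH:2]=[CH:9]/[CH3:7])=[CH:6]\Cl>>FC(F)(F)/[C:8](=[CH:10]/[CH:5]=[CH:2]\[CH:9]=[CH2:7])[CH2:6]Cl`. H7 starts on C7, the methyl carbon at one end of the chain. It ends on C6, the carbon that bears the chlorine. C8 carries the trifluoromethyl group. Each drawn double bond between these two ends moves one position along the chain. C7-C9 rises to a double bond. C9-C2 drops to a single bond. C2-C5 rises to a double bond. C5-C10 drops to a single bond. C10-C8 rises to a double bond. C8-C6 drops to a single bond. As drawn, from left to right, this step is a [1,7]-sigmatropic hydrogen shift.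

That settles the drawing, and I move on to the energy. How high is the saddle point? How far does that number move when I change the kind of energy I quote? What follows is electronic energy at ωB97M-V/def2-TZVP on geometries from B3LYP-D3(BJ)/def2-SVP in the gas phase wherever nothing else is named, with each barrier counted from the reactant at its lowest located minimum. I start from the bare quantity, and the calculation gives a 26.9 kcal/mol barrier in electronic energy above the reactant at its lowest located minimum at ωB97M-V/def2-TZVP//B3LYP-D3(BJ)/def2-SVP in the gas phase.

Next I write down a 24.8 kcal/mol barrier in electronic energy with zero-point energy above the reactant at its lowest located minimum at ωB97M-V/def2-TZVP//B3LYP-D3(BJ)/def2-SVP in the gas phase. Going from electronic energy to electronic energy with zero-point energy at B3LYP-D3(BJ)/def2-SVP in the gas phase lowers the barrier, counted from the reactant at its lowest located minimum, by 2.1 kcal/mol.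

Now I go on to enthalpy. Here I have a 23.8 kcal/mol barrier in enthalpy above the reactant at its lowest located minimum at ωB97M-V/def2-TZVP//B3LYP-D3(BJ)/def2-SVP in the gas phase. Going from electronic energy to enthalpy at B3LYP-D3(BJ)/def2-SVP in the gas phase lowers the barrier, counted from the reactant at its lowest located minimum, by 3.1 kcal/mol.

Free energy is the next step along. The harmonic treatment yields a 27.0 kcal/mol barrier in free energy (harmonic, 1 atm) above the reactant at its lowest located minimum at ωB97M-V/def2-TZVP//B3LYP-D3(BJ)/def2-SVP in the gas phase. Going from electronic energy to free energy (harmonic, 1 atm) at B3LYP-D3(BJ)/def2-SVP in the gas phase moves the barrier, counted from the reactant at its lowest located minimum, by 0.1 kcal/mol, which counts as about the same.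

What happens when I change the treatment of the low modes? I now get a 26.2 kcal/mol barrier in free energy (low modes after Grimme, 1 atm) above the reactant at its lowest located minimum at ωB97M-V/def2-TZVP//B3LYP-D3(BJ)/def2-SVP in the gas phase. Going from electronic energy to free energy (low modes after Grimme, 1 atm) at B3LYP-D3(BJ)/def2-SVP in the gas phase moves the barrier, counted from the reactant at its lowest located minimum, by 0.7 kcal/mol, which counts as about the same.

The standard state remains. For dissolved species, the standard state is the fixed reference concentration at which every species is counted in a free energy. Back with the harmonic treatment, I find a 27.0 kcal/mol barrier in free energy (harmonic, 1 M) above the reactant at its lowest located minimum at ωB97M-V/def2-TZVP//B3LYP-D3(BJ)/def2-SVP in the gas phase. With the low modes after Grimme, I find a 26.2 kcal/mol barrier in free energy (low modes after Grimme, 1 M) above the reactant at its lowest located minimum at ωB97M-V/def2-TZVP//B3LYP-D3(BJ)/def2-SVP in the gas phase.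

One question is left: what energy separates the two ends of the path? I note a reaction energy in electronic energy between the minima at the two ends of the path at B3LYP-D3(BJ)/def2-SVP in the gas phase that comes to 1.3 kcal/mol. I take a reaction energy in electronic energy between the minima at the two ends of the path at ωB97M-V/def2-TZVP//B3LYP-D3(BJ)/def2-SVP in the gas phase that comes to 0.3 kcal/mol.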